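`C[S@:1](=[O:7])[CH2:6][CH2:8]C1CC1`

Three bonds have to be made or broken here, H8-O7, H8-C8 and C6-S1, and you find them in this drawing: `C[S@:1](=[O:7])[CH2:6][CH2:8]C1CC1>>C[S:1][OH:7].C1CC1[CH:8]=[CH2:6]`. The step drawn here, read from left to right, is a sulfoxide syn elimination. What do you have on the left? One molecule, the sulfoxide `C[S@:1](=[O:7])[CH2:6][CH2:8]C1CC1`: S1 carries a methyl group, O7 and the methylene carbon C6, and C6 is joined to C8. What sits at C8? H8, a second hydrogen and a three-membered carbon ring. And on the right? Two molecules. In `C[S:1][OH:7]`, S1 carries the methyl group and O7, O7 carries the former H8, and the sulfur-oxygen bond is drawn single where the left side draws it double. In `[CH2:6]=[CH:8]C1CC1`, C8 and C6 form the alkene, with the three-membered ring on C8. What changes at the reacting atoms? H8 passes from C8 to O7: H8-C8 breaks and H8-O7 forms. C6-S1 breaks as well, and C8-C6 rises to a double bond. The comparison is of electronic energies in the gas phase; a reaction energy is the difference between the separate, relaxed molecules of the two sides; only the level of the energy changes: the geometries are those of B3LYP-D3(BJ)/def2-SVP. This step's reaction energy reads 4.3 kcal/mol at B3LYP/def2-SVP and 10.2 kcal/mol at B3LYP-D3(BJ)/def2-SVP; the shift is +5.9 kcal/mol. In this class, with 87 steps counted, the shift has its median at +7.5 kcal/mol; +6.2 kcal/mol to +11.4 kcal/mol holds eight of ten; this step, one of those counted, lies under that span. For a further step of this class, add 7.5 kcal/mol to its reaction energy at B3LYP/def2-SVP to estimate the one at B3LYP-D3(BJ)/def2-SVP; the margin is 3.9 kcal/mol (how far the span above reaches from its median); what the margin covers is the shift's spread among the counted steps, not the error of either level. Applied to this step, the rule turns 4.3 kcal/mol into 11.8 kcal/mol (plus 7.5 kcal/mol); the calculation at B3LYP-D3(BJ)/def2-SVP has 10.2 kcal/mol, a gap of 1.6 kcal/mol, inside the margin; a step beyond the span's end nearer the median can still lie inside the margin, which is the span's longer side. A basis as small as def2-SVP describes oxidised sulfur poorly. B3LYP-D3(BJ)/def2-SVP puts this step's reaction energy too low: on the same geometries ωB97M-V/def2-TZVP gives +18.1 kcal/mol.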